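How can one saddle point have several barriers, and which number is meant when somebody quotes "the barrier"?

Let us take a single case and begin with the drawing. The reaction as drawn is `O=[C:5]=[CH:9]/[CH:7]=[CH:8]\[CH:1]=[CH:3]/C1CCC1>>O=[C:5]1[CH:9]=[CH:7][CH:8]=[CH:1][C@H:3]1C1CCC1`. On the left, C5 is the central carbon of the ketene, bonded to the oxygen and to C9. At the far end of the chain, C3 carries a hydrogen and the cyclobutyl group, and its neighbour is C1. C9, C7, C8 and C1 each carry one hydrogen. The new bond is C5-C3, which joins the two ends of the chain, so a ring closes. Along the chain, C5-C9, C7-C8 and C1-C3 each drop to a single bond, while C9-C7 and C8-C1 each rise to a double bond. In the product, C5 is a ketone carbon and its ring neighbour C3 still holds the cyclobutyl group.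

The step drawn here, read from left to right, is a six-electron ring closure of a dienylketene to a cyclohexa-2,4-dienone.

How high is the climb to the saddle point? And how does the number move when the kind of energy, the level of theory or the medium changes? Every value that comes now belongs to one and the same saddle point; what differs is the way of counting.

Energies are given in electronic energy at ωB97M-V/def2-TZVP//B3LYP-D3(BJ)/def2-SVP in the gas phase, unless something else is named, and a barrier is counted from the minimum at the reactant end of the path. On that footing, the step has a 15.2 kcal/mol barrier in electronic energy above the minimum at the reactant end of the path at ωB97M-V/def2-TZVP//B3LYP-D3(BJ)/def2-SVP in the gas phase.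

Now take the kinds of energy one at a time. With zero-point energy included, the step shows a 15.1 kcal/mol barrier in electronic energy with zero-point energy above the minimum at the reactant end of the path at ωB97M-V/def2-TZVP//B3LYP-D3(BJ)/def2-SVP in the gas phase. Enthalpy comes next, with a 14.3 kcal/mol barrier in enthalpy above the minimum at the reactant end of the path at ωB97M-V/def2-TZVP//B3LYP-D3(BJ)/def2-SVP in the gas phase. The harmonic treatment of free energy gives a 16.5 kcal/mol barrier in free energy (harmonic, 1 atm) above the minimum at the reactant end of the path at ωB97M-V/def2-TZVP//B3LYP-D3(BJ)/def2-SVP in the gas phase.

The treatment of low modes after Grimme places the entropy of each vibration between that of a harmonic oscillator and that of a free rotor, closer to the rotor the softer the vibration, while zero-point energy and enthalpy stay harmonic. With that treatment, the step has a 16.1 kcal/mol barrier in free energy (low modes after Grimme, 1 atm) above the minimum at the reactant end of the path at ωB97M-V/def2-TZVP//B3LYP-D3(BJ)/def2-SVP in the gas phase.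

The standard state is the last choice of this kind. The harmonic treatment then gives a 16.5 kcal/mol barrier in free energy (harmonic, 1 M) above the minimum at the reactant end of the path at ωB97M-V/def2-TZVP//B3LYP-D3(BJ)/def2-SVP in the gas phase. Low modes after Grimme give a 16.1 kcal/mol barrier in free energy (low modes after Grimme, 1 M) above the minimum at the reactant end of the path at ωB97M-V/def2-TZVP//B3LYP-D3(BJ)/def2-SVP in the gas phase.

Next comes the level of theory. Keeping the structures of the saddle point and of the minima on both sides as B3LYP-D3(BJ)/def2-SVP gave them, the barrier in electronic energy above the minimum at the reactant end of the path in the gas phase is 11.3 kcal/mol at B3LYP-D3(BJ)/def2-SVP, 12.5 kcal/mol at B3LYP-D3(BJ)/def2-TZVP, 15.4 kcal/mol at ωB97X-D/6-311+G(d,p), 16.0 kcal/mol at ωB97X-D/def2-TZVP and 15.2 kcal/mol at ωB97M-V/def2-TZVP.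

Each of these can also be set against the level that produced the geometry. For the first comparison, in electronic energy in the gas phase, the change from B3LYP-D3(BJ)/def2-SVP to B3LYP-D3(BJ)/def2-TZVP//B3LYP-D3(BJ)/def2-SVP raises the barrier, counted from the minimum at the reactant end of the path, by 1.2 kcal/mol. With the next functional, in electronic energy in the gas phase, the change from B3LYP-D3(BJ)/def2-SVP to ωB97X-D/6-311+G(d,p)//B3LYP-D3(BJ)/def2-SVP raises the barrier, counted from the minimum at the reactant end of the path, by 4.1 kcal/mol, and in electronic energy in the gas phase, the change from B3LYP-D3(BJ)/def2-SVP to ωB97X-D/def2-TZVP//B3LYP-D3(BJ)/def2-SVP raises the barrier, counted from the minimum at the reactant end of the path, by 4.7 kcal/mol.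

The medium is the last thing varied. For the first solvent, going from the gas phase to a conductor-like polarizable continuum model of acetonitrile at B3LYP-D3(BJ)/def2-SVP, in electronic energy, moves the barrier, counted from the minimum at the reactant end of the path, by 0.3 kcal/mol, which counts as about the same, and going from the gas phase to the SMD (solvation model based on density) continuum model of acetonitrile at B3LYP-D3(BJ)/def2-SVP, in electronic energy, moves the barrier, counted from the minimum at the reactant end of the path, by 0.2 kcal/mol, which counts as about the same. For the second solvent, going from the gas phase to a conductor-like polarizable continuum model of toluene at B3LYP-D3(BJ)/def2-SVP, in electronic energy, moves the barrier, counted from the minimum at the reactant end of the path, by 0.1 kcal/mol, which counts as about the same, and going from the gas phase to the SMD (solvation model based on density) continuum model of toluene at B3LYP-D3(BJ)/def2-SVP, in electronic energy, moves the barrier, counted from the minimum at the reactant end of the path, by 0.1 kcal/mol, which counts as about the same.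

Where does the step lead? The step has a reaction energy of -27.4 kcal/mol in electronic energy between the minima at the two ends of the path at ωB97M-V/def2-TZVP//B3LYP-D3(BJ)/def2-SVP in the gas phase. It also has a reaction energy of -27.2 kcal/mol in electronic energy between the minima at the two ends of the path at B3LYP-D3(BJ)/def2-SVP in the gas phase.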